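Let us start at the reactant end, with both partners still intact on the board. On the left we draw `C/[N+:2]([CH2-:9])=[CH:1]\C#N`. N2 carries the positive formal charge, a methyl group, the methylene carbon C9 with its negative formal charge, and a double bond to C1. C1 holds the cyano group. On the right we draw `Br[C:6]#[CH:7]`, where C6 bears the bromine and C7 bears a hydrogen, with a triple bond between these two carbons. The product is `C[N:2]1[CH2:9][C:6](Br)=[CH:7][C@@H:1]1C#N`.

What has to happen is legible from these drawings. C1-C7 forms. C9-C6 forms. With these two bonds a five-membered ring closes, made of one nitrogen and four carbons. C7-C6 is drawn triple in the alkyne and double in the ring, and N2-C1 drops from a double to a single bond. The formal charges on N2 and C9 are gone in the product, and the bromine ends up on a ring carbon next to the methylene group.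

We write our questions in the corner of the board. How long are the two forming bonds where the bond changes set in? Where on the path does the transition state lie, and what do C1-C7 and C9-C6 look like there? How high is the barrier? Does the path have one stage or several?

Two conventions, so that we all read the numbers alike. For the energies, the level is B3LYP-D3(BJ)/def2-SVP in the gas phase and the energies are given in electronic energy, unless something else is named; a barrier is counted from the complex of the two partners. For the bonding, bond orders are Wiberg bond orders in the IAO basis and charges are IAO charges.

Now we walk along the path and watch the two carbon-carbon gaps, one at the cyano-bearing end and one at the methylene end. 3% into the stretch of the path in which the bonds change, the electronic energy at B3LYP-D3(BJ)/def2-SVP in the gas phase stands at 2.8 kcal/mol above the complex of the two partners; C1-C7 is 2.78 Å long (bond order 0.06), C9-C6 is 2.79 Å long (0.06).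

Next we move to the top of the profile and look at the same two distances again, with their bond orders beside them. 26% into that stretch the energy stands at 5.2 kcal/mol; C1-C7 is 2.57 Å long (bond order 0.17), C9-C6 is 2.43 Å long (0.21). On the location of that point, judged by how far the bond changes have come, the transition state is early.

Has one of the two new bonds come further than the other at the top? In the calculation, at the transition state, C9-C6 and C1-C7 are about equally far along.

What about the shape of the whole path? Here along the path the bonds change in one stage.

That leaves the height of the climb. The path's own top corresponds to a barrier of 5.2 kcal/mol in electronic energy above the complex of the two partners at B3LYP-D3(BJ)/def2-SVP in the gas phase. A single-point energy on the same geometries yields a barrier of 6.5 kcal/mol in electronic energy above the complex of the two partners at ωB97M-V/def2-TZVP//B3LYP-D3(BJ)/def2-SVP in the gas phase.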